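Read the two reactants as drawn. The methyl member is `C/[C:8]([C:5]#N)=[CH:4]/[N:3](C)O` and the hydrogen member is `C[N:3](O)/[CH:4]=[CH:8]\[C:5]#N`. In both, N3 carries a methyl group and a hydroxyl group and is bonded to C4. C4 is doubly bonded to C8, and C8 carries the cyano group through C5. The one change sits on C8 itself: a methyl group in one member, a hydrogen in the other. C8 is an atom that gives up a bond. Setting reactant beside products, N3-C5 forms, C8-C5 breaks and N3-C4 breaks. What remains of the carbon chain is an alkyne, `[CH:4]#[C:8]C` or `[CH:8]#[CH:4]`, next to `C[N:3](O)[C:5]#N`. The reacting atoms N3, C4, C8 and C5 form a ring of four atoms at the transition state.

The forecaster reasoned that the electrons of the breaking bond at C8 would go into the new multiple bond to C4. It reasoned that C8 would become short of electrons and that a methyl group there should feed some density back. The forecaster thought that a methyl group should also be better placed on an alkyne carbon than on an alkene carbon, and that the transition state would inherit part of this product-side help. Against this it expected a small cost from the methyl group standing close to the migrating nitrogen, a mistaken premise, since the methyl on C8 is trans to N3 in the drawn alkene. The forecaster concluded that the electronic help should outweigh that cost, so that the methyl member would have the lower barrier by a small margin.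

A word on conventions: unless something else is named, an energy here is an electronic energy at B3LYP-D3/TZVP in the gas phase, and a barrier is counted from the reactant as the data set optimised it on its own. The energies are the RGD1 data set's own, at B3LYP-D3/TZVP; the set assigned each saddle point to its reaction with a trained classifier and reports no path followed from any of them at a DFT level; bond orders and charges are ours, at B3LYP-D3(BJ)/def2-SVP on the data set's geometries. Which member: the blind forecast that the methyl member would have the lower barrier holds: the barrier in electronic energy at B3LYP-D3/TZVP in the gas phase (above the reactant as the data set optimised it on its own) for the hydrogen member, 96.9 kcal/mol, is higher than that for the methyl member, 90.7 kcal/mol. As for the size of the difference, the blind forecast of 2.0 kcal/mol for the gap by which the methyl member would lie below the other, both barriers taken in electronic energy at B3LYP-D3/TZVP in the gas phase (above the reactant as the data set optimised it on its own), came out 4.2 kcal/mol too small. Said from one member to the other, the barrier in electronic energy at B3LYP-D3/TZVP in the gas phase (above the reactant as the data set optimised it on its own) of the methyl member lies 6.2 kcal/mol below that of the hydrogen member.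

Now the two transition states, for which charges are IAO charges and bond orders are Wiberg bond orders in the IAO basis, at B3LYP-D3(BJ)/def2-SVP on the data set's geometries. The group stands on C8. The bond to ask about next is C8-C5. In the methyl member, N3-C5 is further along than C8-C5 at the transition state of the methyl member, and N3-C4 is further along than C8-C5 at the transition state of the methyl member. The two bonds at nitrogen are set side by side as well: N3-C5 and N3-C4 are about equally far along at the transition state of the methyl member. For the hydrogen member the computed bond orders say that N3-C5 is further along than C8-C5 at the transition state of the hydrogen member, and at the transition state of the hydrogen member, N3-C4 is further along than C8-C5. At its nitrogen, at the transition state of the hydrogen member, N3-C5 and N3-C4 are about equally far along. On position, the transition state is late in both members. Across the four-atom ring, the two members are about the same in the N3-C5 distance, the C8-C5 distance, the N3-C4 distance, the charge on C5, the charge on C4 and the charge on N3, all at the transition state. The atom that bears the varied group stands apart: the charge on C8 at the transition state of the hydrogen member, -0.18 e, is more negative than that at the transition state of the methyl member, -0.02 e. That leaves the product side, where the reaction energy in electronic energy at B3LYP-D3/TZVP in the gas phase (between the molecules of the two sides, each as the data set optimised it on its own) for the methyl member, 47.7 kcal/mol, is lower than that for the hydrogen member, 53.3 kcal/mol.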